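Let us start with what is drawn on the board, `C[C:2]1(C)[C:8](=O)[O:4][C@:7]1(C)O`. We have a four-membered ring made of C2, C8, O4 and C7. C2 carries two methyl groups. C8 is the carbonyl carbon of the lactone, with its exocyclic oxygen, and it is joined to the ring oxygen O4. C7 carries a methyl group and a hydroxyl group, and it is bonded to both O4 and C2. On the product side we have `C[C:2](C)=[C:7](C)O` and `O=[C:8]=[O:4]`. To get there, C2-C8 breaks and C7-O4 breaks. C7-C2 rises to a double bond, and C8-O4 rises to a double bond as well. The ring is cut across into two pieces.

Before we look at any number, let us hear a forecaster who saw only these drawings. The forecaster reasoned that stretching C7-O4 would put positive character on C7, where the lone pair of the hydroxyl oxygen could help. It reasoned that the negative character arriving on O4 would spread over the nascent carboxylate around C8. The forecaster thought that C2 would be a poor place for negative charge, so it expected C2-C8 to have no incentive to go first. The sequence it expected was C7-O4 ahead of C2-C8. The forecaster argued that both scissions would pass through a single transition state, and it expected the descent to carry no shelf. For the height, the forecaster thought that a four-centre geometry should be costly, and it reasoned that the small ring, the hydroxyl group on C7 and the fully substituted C2 would ease it. The forecaster assumed some release of energy on the way to the products, so it expected the transition state to sit in the middle of the path.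

Now we walk the path. Two conventions for the board: energies are given in electronic energy at B3LYP-D3(BJ)/def2-SVP in the gas phase, unless something else is named, and a barrier is counted from the minimum at the reactant end of the path; and the bond orders are of Wiberg's kind, in the IAO basis.

We stand near the reactant end and look at the two ring bonds that have to go. 3% into the stretch of the path in which the bonds change, the electronic energy at B3LYP-D3(BJ)/def2-SVP in the gas phase stands at 5.6 kcal/mol above the minimum at the reactant end of the path; C2-C8 is 1.51 Å long (bond order 0.91), C7-O4 is 1.64 Å long (0.74).

Where is the top? In the calculation, the transition state comes at 52% of the stretch of the path in which the bonds change. On that location, the blind forecast that the transition state would be central holds: judged by how far the bond changes have come, the transition state is central. At the summit we find a barrier in electronic energy above the minimum at the reactant end of the path at B3LYP-D3(BJ)/def2-SVP in the gas phase that comes to 25.7 kcal/mol. Single points on the same geometries give a barrier in electronic energy above the minimum at the reactant end of the path at ωB97M-V/def2-TZVP//B3LYP-D3(BJ)/def2-SVP in the gas phase that comes to 30.4 kcal/mol. As for the height, the blind forecast of 33.0 kcal/mol for the barrier in electronic energy above the minimum at the reactant end of the path at B3LYP-D3(BJ)/def2-SVP in the gas phase lies 7.3 kcal/mol over the calculated value.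

Next we go past the summit and look again at the same two bonds on the way to the products. 75% into the stretch of the path in which the bonds change, the electronic energy at B3LYP-D3(BJ)/def2-SVP in the gas phase stands at 17.4 kcal/mol above the minimum at the reactant end of the path; C2-C8 is 2.00 Å long (bond order 0.30), C7-O4 is 2.44 Å long (0.02).

How do the two scissions share the path? C7-O4 is half changed at 32% of the stretch of the path in which the bonds change, and C2-C8 is half changed at 63% of that stretch. The blind forecast that C7-O4 would change before C2-C8 along the path holds: along the path C2-C8 lags behind C7-O4.

What remains is the shape of the profile as a whole: the forecast that the path would run in one stage holds: the path runs in one stage.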